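Look at what sits on the five-membered ring in this reaction, `CC(=O)c1ccc(-[n:5]2[n:2][n:7][c:4](C)[n:6]2)cc1>>CC(=O)c1ccc([N-:5][N+:6]#[C:4]C)cc1.[N:2]#[N:7]`: an aryl group on N5 and a methyl group on C4. The step drawn here, read from left to right, is a loss of dinitrogen from a 2,5-disubstituted tetrazole to a nitrile imine. What is the aryl group? It is a benzene ring joined to N5 through one of its carbons, and the carbon directly across that benzene ring, in the para position, carries an acetyl group. You find the benzene ring and the acetyl group again on the right-hand side, drawn just as they are on the left.

Now go round the tetrazole ring of `CC(=O)c1ccc(-[n:5]2[n:2][n:7][c:4](C)[n:6]2)cc1`. Start at N5 and you meet N2, then N7, then C4, then N6, and N6 links back to N5. That makes four nitrogens and one carbon. Which ring atoms carry a substituent? Only N5 and C4 do; N2, N7 and N6 bear neither a group nor a hydrogen.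

Which bonds change? Two ring bonds break, C4-N7 and N5-N2. They are the two links that tie the neighbours N2 and N7 into the ring, one on each side of that pair. N2 and N7 depart as `[N:2]#[N:7]`, with N2-N7 drawn as a triple bond. What remains is the open chain `CC(=O)c1ccc([N-:5][N+:6]#[C:4]C)cc1`, which runs from the aryl group through N5 and N6 to C4 and its methyl group. New in it are the triple bond drawn for C4-N6, a formal positive charge on N6 and a formal negative charge on N5.

On geometries from B3LYP-D3(BJ)/def2-SVP throughout: electronic energies in the gas phase, with barriers from the minimum at the reactant end of the path. 37.6 kcal/mol at B3LYP-D3(BJ)/def2-SVP, 34.3 kcal/mol at B3LYP-D3(BJ)/def2-TZVP: this step's barrier moves by -3.3 kcal/mol between the two. The class's own record, 40 steps computed alike: a median move of -3.4 kcal/mol, eight of ten from -3.6 kcal/mol to -3.3 kcal/mol: this step lies at the upper edge of that span. A next step of this class computed alike: its barrier at B3LYP-D3(BJ)/def2-SVP plus the class's median, give or take 0.2 kcal/mol, is what to expect at B3LYP-D3(BJ)/def2-TZVP: it held in eight of ten or more of these steps. For this step too the sum came within the allowance: 34.2 kcal/mol, 0.1 kcal/mol from its barrier at B3LYP-D3(BJ)/def2-TZVP.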